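`c1cc([C:8](=[O:3])[SiH3:1])ccn1>>c1cc([C:8][O:3][SiH3:1])ccn1`

`c1coc([C:8](=[O:3])[SiH3:1])n1>>c1coc([C:8][O:3][SiH3:1])n1`

One class holds both reactions shown: taken from left to right as drawn, either one is a 1,2-shift of silicon from carbon to oxygen in an acylsilane.

Common to both reactions is the reacting core: Si1, C8 and O3. On the left-hand side of each stands a single acylsilane, with C8 as a carbonyl carbon, double-bonded to O3 and single-bonded to Si1. On the right-hand side stands a single molecule again, an isomer of the left-hand one: Si1 sits on O3, and C8 has two bonds, one to O3 and one to the ring. The bond changes, the same for both: Si1-O3 forms, Si1-C8 breaks, and C8-O3 drops to a single bond. The one group that is changed is the ring on C8. The 4-pyridyl member has a six-membered ring, attached at the carbon opposite its nitrogen; the oxazol-2-yl member has a five-membered ring, attached at the carbon between its oxygen and nitrogen. On both sides of each reaction, that ring sits directly on C8, an atom whose bonds change.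

The four reaction energies are computed at B3LYP-D3(BJ)/def2-SVP for the gas phase; lower means further towards the negative; at 1.0 kcal/mol or less apart, two reaction energies are too close to call; one definition serves both members: right-hand side less left-hand side, taken between the reactant and the product, each at its lowest located minimum; structures are not part of the comparison: reactants and products are those of B3LYP-D3(BJ)/def2-SVP, and so are the harmonic frequencies; each free energy is that of ideal gases at 1 atm and 298.15 K.

In electronic energy, 33.5 kcal/mol is computed as the reaction energy of the 4-pyridyl member, 34.6 kcal/mol as that of the oxazol-2-yl member; the 4-pyridyl member's reaction energy is the lower of the two, by 1.1 kcal/mol.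

Taken in free energy, the reaction energy is 33.4 kcal/mol in the 4-pyridyl member's case and 34.0 kcal/mol in the oxazol-2-yl member's; the two differ by 0.6 kcal/mol: too close to call.

On paper, the oxazol-2-yl member's reaction forwards and the 4-pyridyl member's backwards add up to an exchange, whose energy is the oxazol-2-yl member's reaction energy less the 4-pyridyl member's.

On going from electronic energy to free energy the reaction energy of the 4-pyridyl member shifts by -0.1 kcal/mol, the one of the oxazol-2-yl member by -0.6 kcal/mol; the difference was +1.1 kcal/mol and becomes +0.6 kcal/mol: a change of 0.5 kcal/mol.

Within the class (98 counted pairs from 80 reactions), this change of the kind of energy shifts a reaction energy by 0.8 kcal/mol and the difference within a pair by 0.4 kcal/mol, median sizes; in eight pairs out of ten the difference changes by at most 0.6 kcal/mol; for the 47 pairs that can be ranked in electronic energy, the ranking in free energy is the same in 41, reversed in none and too close to call in 6; the pairs counted for the class include this pair.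

If a further pair from the class is to be judged, the difference in electronic energy is kept as the estimate in free energy, with 0.6 kcal/mol either way covering eight cases out of ten; of the 47 ranked pairs the ranking survives in 41; one reaction energy alone shifts by 0.8 kcal/mol in the median, at least double the 0.4 kcal/mol of a difference; the 0.6 kcal/mol reflects how the differences scatter, not how accurate the harmonic treatment is.

This pair: a change of 0.5 kcal/mol in the difference, within the 0.6 kcal/mol that covers eight pairs in ten; the ranking that can be given in electronic energy, with the 4-pyridyl member lower, is too close to call in free energy.

How often such an estimate holds was counted on some computed cases of the class; for further cases it may hold less often.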